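Look at the groups around the reacting atoms in `CO[B:2](OC)[CH2:7][CH:1]=[CH2:6].c1coc([CH:9]=[O:4])n1>>CO[B:2](OC)[O:4][C@H:9](c1ncco1)[CH2:6][CH:1]=[CH2:7]`. As drawn, from left to right, this step is an allylboration of an aldehyde. What sits on the boron? On the left, B2 carries two methoxy groups and an allyl chain, bound through its methylene carbon C7. Along that chain, C7 is joined to C1, and C1 is doubly bonded to the terminal methylene carbon C6. And the other molecule? It is an aldehyde on an oxazole, a five-membered ring holding one oxygen and one nitrogen. The aldehyde carbon C9 bears a hydrogen, the doubly bonded oxygen O4, and the ring carbon that stands between the ring oxygen and the ring nitrogen. What do you find on the right? One molecule, a borate ester. Which bonds are new there? C6-C9 forms, and B2-O4 forms. Which bond is gone? C7-B2 breaks, and B2 passes from C7 to O4. Now read the three carbons of the chain: C1-C7 rises to a double bond, C6-C1 drops to a single bond, and C7 is the terminal methylene carbon of the product. At the aldehyde carbon, O4-C9 drops to a single bond. What does C9 carry on the product side? A hydrogen, O4, C6 and the oxazole ring: four different groups, a stereocentre drawn with one configuration. B2 is bound to three oxygens: O4 and the two of the methoxy groups.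

The two levels differ in how the energy is computed, not in the structures: the geometries are those of B3LYP-D3(BJ)/def2-SVP; all energies are electronic energies in the gas phase; reaction energies are differences between the separate, relaxed molecules of the two sides. This step's reaction energy is -47.5 kcal/mol at M06-2X/def2-TZVP and -45.4 kcal/mol at ωB97M-V/def2-TZVP; that is a shift of +2.1 kcal/mol. Within the class, over 98 counted steps, the median shift is +2.6 kcal/mol, with eight of ten between +2.1 kcal/mol and +3.1 kcal/mol; this step is among those counted and lies at the lower end of that span. As to a further step of the class, its reaction energy at M06-2X/def2-TZVP plus 2.6 kcal/mol stands for the one at ωB97M-V/def2-TZVP, with a margin of 0.5 kcal/mol, that span's farthest reach from its median; such a margin covers the move from one level to the other and says nothing of the error left at the second. For this step the rule yields -47.5 kcal/mol plus 2.6 kcal/mol, that is -44.9 kcal/mol; the calculation at ωB97M-V/def2-TZVP has -45.4 kcal/mol; the difference, 0.5 kcal/mol, is inside the margin.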